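How much does the barrier of `C[C:5]1=[C:8](C(F)F)[CH2:1][N:6]=[N:7][CH2:9]1>>C[C:5]([C:8](C(F)F)=[CH2:1])=[CH2:9].[N:6]#[N:7]` depend on the way it is calculated, and which bonds change in it?

C1-N6 and C9-N7 are the two bonds that break, while C1-C8, C5-C9, N7-N6 and C8-C5 each change their order. The step drawn here, read from left to right, is a retro-Diels-Alder loss of dinitrogen from a 3,6-dihydropyridazine to a diene.

Take the reactant, `C[C:5]1=[C:8](C(F)F)[CH2:1][N:6]=[N:7][CH2:9]1`, atom by atom. It is a six-membered ring of four carbons and two nitrogens, and a walk round it runs through C5, C8, C1, N6, N7 and C9 and back to C5. The ring holds two double bonds as drawn, C8-C5 between two carbons and N7-N6 between the two nitrogens. C1 and C9 are methylene carbons, each with two hydrogens. C1 is bonded to N6 and C8, and C9 is bonded to N7 and C5. The substituents stand on the two doubly bonded ring carbons: C5 bears a methyl group, and C8 bears a difluoromethyl group, a carbon with one hydrogen and two fluorines. Neither substituent has a bond on the list of changes, and no hydrogen moves.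

The step has one reactant and two products. C1-N6 and C9-N7 break, the ring opens, and the two nitrogens leave as dinitrogen, `[N:6]#[N:7]`, in which N7-N6 rises to a triple bond. In the carbon chain, C1-C8 rises to a double bond, C5-C9 rises to a double bond, and C8-C5 drops to a single bond. That chain is the open diene `[CH2:9]=[C:5](C)[C:8](=[CH2:1])C(F)F`, with C1 and C9 as its two methylene ends.

Gas phase, electronic energies, barriers from the reactant at its lowest located minimum; the geometries come from B3LYP-D3(BJ)/def2-SVP.

+1.2 kcal/mol: by so much this step's barrier moves from M06-2X/def2-TZVP, 14.0 kcal/mol, to ωB97M-V/def2-TZVP, 15.2 kcal/mol.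

Its class, 326 steps computed alike, has a median of +1.1 kcal/mol for that change, with eight of ten from +0.9 kcal/mol to +1.5 kcal/mol: this step lies inside that span.

For a next step of this class computed alike: add the class's median to the barrier at M06-2X/def2-TZVP and allow for 0.4 kcal/mol: so near the sum came to the barrier at ωB97M-V/def2-TZVP in eight of ten or more of these steps.

On this step itself 14.0 kcal/mol with the median added gives 15.1 kcal/mol, 0.1 kcal/mol from the 15.2 kcal/mol at ωB97M-V/def2-TZVP: within that allowance.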